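`C[CH:1]([OH:7])[C:5](N)=[O:3]`

Start with what sits where. C1 carries a methyl group, a hydrogen and the hydroxyl oxygen O7. Its neighbour C5 is the amide carbon, with an amino group and the carbonyl oxygen O3. The step as drawn is `C[CH:1]([OH:7])[C:5](N)=[O:3]>>C[CH:1]1[O:3][C:5]1(N)[OH:7]`. On the right-hand side, O7 sits on C5 as a hydroxyl group and O3 bridges C1 and C5. So C1, O3 and C5 make a three-membered ring, and C5 carries both the amino group and the hydroxyl group. Reading the bonds off the drawing, C5-O7 forms, C1-O3 forms, C1-O7 breaks, and C5-O3 drops to a single bond.

The forecaster reasoned that the step would give up the amide carbonyl and build a three-membered ring, so it should be strongly uphill. The forecaster concluded that the transition state should be late. The forecaster argued that the barrier should pay for the lost carbonyl, the broken C1-O7 bond and the new ring. The forecaster expected O7 to leave C1 and bridge toward C5 at the start, with C1 taking on cationic character. Only then should O3 bend in and bond to C1, so C1-O7 should change earlier than C1-O3. The path should therefore show two stages, the oxygen shift and then the ring closure.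

Now for the computed path. Energies are given in electronic energy at B3LYP-D3(BJ)/def2-SVP in the gas phase, unless something else is named, and a barrier is counted from the minimum at the reactant end of the path. The bond orders are of Wiberg's kind, in the IAO basis.

Where does the transition state lie? The transition state comes at 48% of the stretch of the path in which the bonds change. The three bonds to look at there are C5-O7, C1-O3 and C1-O7. 48% into the stretch of the path in which the bonds change, the electronic energy at B3LYP-D3(BJ)/def2-SVP in the gas phase stands at 84.1 kcal/mol above the minimum at the reactant end of the path; C5-O7 is 1.60 Å long (bond order 0.61), C1-O3 is 2.24 Å long (0.29), C1-O7 is 2.14 Å long (0.34). On where this saddle point sits, the blind forecast that the transition state would be late does not hold: the three forming and breaking bonds have made 52% of their change in bond order at the transition state, on average: by that measure (under 40% early, over 60% late) it is central; where it lies on the way, in per cent of the stretch, is another measure.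

How high is it? The climb comes out as an 84.7 kcal/mol barrier in electronic energy above the minimum at the reactant end of the path at ωB97M-V/def2-TZVP//B3LYP-D3(BJ)/def2-SVP in the gas phase. The path's own figure is an 84.1 kcal/mol barrier in electronic energy above the minimum at the reactant end of the path at B3LYP-D3(BJ)/def2-SVP in the gas phase. The blind forecast of 62.0 kcal/mol for the barrier in electronic energy above the minimum at the reactant end of the path at B3LYP-D3(BJ)/def2-SVP in the gas phase was 22.1 kcal/mol too low.

Do the bonds change together or one after the other? The blind forecast that C1-O7 would change before C1-O3 along the path holds: along the path C1-O3 lags behind C1-O7. Along the path C1-O3 lags behind C5-O7. As for the shape of the path, the blind forecast that the path would run in two stages does not hold: the path has a single stage.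

Next on the path, the bond to look at is C1-O3. 74% into the stretch of the path in which the bonds change, the electronic energy at B3LYP-D3(BJ)/def2-SVP in the gas phase stands at 74.2 kcal/mol above the minimum at the reactant end of the path; C5-O7 is 1.43 Å long (bond order 0.87), C1-O3 is 2.03 Å long (0.62), C1-O7 is 2.32 Å long (0.08). The point at 74% of that stretch is not the path's end: its energy stands 39.7 kcal/mol above the minimum at the product end of the path. The step has a reaction energy of 34.5 kcal/mol in electronic energy between the minima at the two ends of the path at B3LYP-D3(BJ)/def2-SVP in the gas phase.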